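The bonds to make in `C[N+:1](=[CH2:4])[N-:6]C(=O)c1ccccc1.C[C:5]#[CH:2]>>C[N:1]1[CH2:4][C:5](C)=[CH:2][N:6]1C(=O)c1ccccc1` are C4-C5 and N6-C2, and nothing on the drawing breaks outright, though C4-N1 drops to a single bond and C5-C2 drops to a double bond. As drawn, from left to right, this step is a 1,3-dipolar cycloaddition of an azomethine imine to an alkyne. On the left stands the azomethine imine, a chain of three atoms that runs from the methylene carbon C4 through N1 to N6. N1 carries a methyl group and the formal plus charge, while N6 carries the formal minus charge and a benzoyl group. Its partner is propyne, a small alkyne with a methyl group on C5 and a hydrogen on the end carbon C2. The drawing joins the ends of the three-atom chain to the two alkyne carbons in one particular way: the methylene carbon C4 is bonded to the methyl-bearing C5, and the benzoyl-bearing N6 is bonded to the hydrogen-bearing C2. On the right is a single molecule, a five-membered ring made up of N1, C4, C5, C2 and N6 in that order. Its two nitrogens are neighbours in the ring, and both are neutral as drawn, the plus and minus charges of the left side being gone.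

Energies, geometries and harmonic frequencies alike come from B3LYP-D3(BJ)/def2-SVP, gas phase; the class is one in which two molecules become one; both reaction energies are taken between the separate, relaxed molecules of the two sides, the reactant side's energy being taken off the product side's. This step's reaction energy: -60.2 kcal/mol in electronic energy, -55.7 kcal/mol with zero-point energy; the correction is +4.5 kcal/mol. Zero-point energy is what vibrations hold even at absolute zero; two molecules end as one, so free motion has turned into further vibrations, and the product side holds more zero-point energy. Class aside, over 22,029 computed steps in which two molecules become one, none larger than 28 non-hydrogen atoms, the median of the corrections is +4.5 kcal/mol and four in five fall between +3.4 kcal/mol and +5.6 kcal/mol; without a class to go by, the estimate is the electronic reaction energy plus 4.5 kcal/mol, give or take 1.1 kcal/mol. That margin comes from the classes counted, most of them cycloadditions, and holds less often outside them. Within the class, over 137 counted steps, the correction has its median at +4.4 kcal/mol; +4.0 kcal/mol to +4.7 kcal/mol holds four of five; this step lies inside that range. The class's rule gives a further step's reaction energy with zero-point energy as its electronic reaction energy plus 4.4 kcal/mol, give or take 0.4 kcal/mol, that range's farthest reach from its median; the margins told here describe the correction's spread, not the reaction energy's accuracy. On this step the rule by the count of molecules gives -55.7 kcal/mol, which is the computed value to the tenth. The class's rule on this step: -60.2 kcal/mol plus 4.4 kcal/mol gives -55.8 kcal/mol, 0.1 kcal/mol from the computed -55.7 kcal/mol, inside the class's margin of 0.4 kcal/mol; of the two the rule by the count of molecules lands nearer.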